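In the reactant `C1CC([C:8](=[O:2])[SiH3:3])C1`, the carbonyl carbon C8 carries three groups: O2 by a double bond, a silyl group with three hydrogens on Si3, and a cyclobutyl ring through a ring carbon that bears one hydrogen. The product side is `C1CC([C:8][O:2][SiH3:3])C1`, a neutral molecule in which C8 has two neighbours, that same ring carbon and O2, and carries no hydrogen. As drawn, from left to right, this step is a 1,2-shift of silicon from carbon to oxygen in an acylsilane. Si3-O2 is the new bond on the product side, and O2 now links C8 to the silyl group. Si3-C8 is lost. C8-O2 drops to a single bond. At O2, the count of neighbours is one in the reactant and two in the product. Neither side carries a formal charge.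

Reaction energies are differences between the reactant and the product, each at its lowest located minimum; one set of geometries, optimised at B3LYP-D3(BJ)/def2-SVP, serves both levels; all energies are electronic energies in the gas phase. The reaction energy of this step is 35.0 kcal/mol at B3LYP-D3(BJ)/def2-SVP, 28.1 kcal/mol at ωB97M-V/def2-TZVP: a shift of -6.9 kcal/mol. Within the class, over 105 counted steps, the shift has a median of -6.6 kcal/mol, eight of ten from -6.9 kcal/mol to -6.3 kcal/mol; among those counted, this step lies at the lower end of that span. For a further step in this class, the reaction energy at ωB97M-V/def2-TZVP is estimated as the one at B3LYP-D3(BJ)/def2-SVP less 6.6 kcal/mol, with a margin of 0.3 kcal/mol, that span's farthest reach from its median; the margin is on the shift between the two levels alone, not on how accurate either level is. For this step the rule yields 35.0 kcal/mol less 6.6 kcal/mol, that is 28.4 kcal/mol; the calculation at ωB97M-V/def2-TZVP has 28.1 kcal/mol; the two values lie 0.3 kcal/mol apart, inside the margin.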